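`C/[CH:9]=[N+:1](/C)[O-:5].O=[N+]([O-])[C:4]1=[CH:2]CCC1`

What does replacing the nitro group on C4 of the cyclopentene by a difluoromethyl group do to the barrier and the transition state of its ring-forming reaction with a nitrone?

Both reactions start from the same nitrone, `C/[CH:9]=[N+:1](/C)[O-:5]`, and in both C9 bonds to C2 and O5 bonds to C4, the two ends of the ring double bond. The two new bonds are C9-C2 and O5-C4. C9-N1 and C2-C4 each drop to a single bond, and the reacting atoms C9, N1, O5, C4 and C2 close a ring of five atoms. The nitro member, drawn in full, is `C/[CH:9]=[N+:1](/C)[O-:5].O=[N+]([O-])[C:4]1=[CH:2]CCC1>>C[C@H:9]1[N:1](C)[O:5][C@:4]2([N+](=O)[O-])CCC[C@H:2]12`. The difluoromethyl member differs in one thing: its partner is `FC(F)[C:4]1=[CH:2]CCC1` in place of `O=[N+]([O-])[C:4]1=[CH:2]CCC1`. The varied group stands directly on C4, an atom that takes up a new bond.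

Three questions are open. How high is the barrier in each member? How far has each new bond come at the transition state? What charge sits on each end of the bond to C4?

Start with the barrier. Energies are given in electronic energy at ωB97M-V/def2-TZVP//B3LYP-D3(BJ)/def2-SVP in the gas phase and a barrier is counted from the separated molecules, unless something else is named. Set side by side, from the nitro member to the difluoromethyl member the barrier in electronic energy above the separated molecules at ωB97M-V/def2-TZVP//B3LYP-D3(BJ)/def2-SVP in the gas phase goes up by 2.4 kcal/mol, from 14.4 kcal/mol to 16.8 kcal/mol.

Now the two transition states. The charges are IAO charges and the bond orders are of Wiberg's kind, in the IAO basis, at B3LYP-D3(BJ)/def2-SVP. Along the path, the transition state is early in both members. The bond that ends on C4 is O5-C4, and the other new bond is C9-C2. Has one of them come further in the nitro member? At the transition state of the nitro member, O5-C4 is less advanced than C9-C2. Two shared measures can be set down at once: the two members are about the same in the mean share of their change in bond order that the two forming bonds have made and the charge on C9, all at the transition state. How evenly do the bonds change in each member? The synchronicity at the transition state of the difluoromethyl member, 0.89, is larger than that at the transition state of the nitro member, 0.72. And where does the step end? The reaction energy in electronic energy between the separate, relaxed molecules of the two sides at ωB97M-V/def2-TZVP//B3LYP-D3(BJ)/def2-SVP in the gas phase for the nitro member, -40.4 kcal/mol, is lower than that for the difluoromethyl member, -36.9 kcal/mol.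

The charges at the two ends of O5-C4 come up now, with C4, the carbon that carries the group, taken in hand here. The charge on C4 at the transition state of the nitro member, 0.07 e, is more positive than that at the transition state of the difluoromethyl member, 0.03 e. At the other end of that bond, the charge on O5 at the transition state of the difluoromethyl member, -0.45 e, is more negative than that at the transition state of the nitro member, -0.40 e.

Does the charge on O5 at the transition state go along with the barrier here?

In this pair the lower barrier in electronic energy above the separated molecules at ωB97M-V/def2-TZVP//B3LYP-D3(BJ)/def2-SVP in the gas phase goes with the less negative charge on O5 at the transition state.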